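In `CCO[C:6]1=[CH:4][C@@H:2](c2ccccc2)[S:7](=O)(=O)[CH2:8]1` the sulfur S7, with its two oxygens, is bonded to C2 and to C8. C2 carries a phenyl ring and C8 is a bare methylene. C6, next to C8, carries an ethoxy group and is doubly bonded to C4. The step is drawn as `CCO[C:6]1=[CH:4][C@@H:2](c2ccccc2)[S:7](=O)(=O)[CH2:8]1>>CCO[C:6](/[CH:4]=[CH:2]\c1ccccc1)=[CH2:8].O=[S:7]=O`. As drawn, from left to right, this step is a cheletropic loss of sulfur dioxide from a 3-sulfolene to a diene. In the drawing C2-S7 and C8-S7 break, C2-C4 rises to a double bond, C6-C8 rises to a double bond, and C4-C6 drops to a single bond.

The forecaster reasoned that the phenyl ring would delocalise the developing p orbital on C2 and stabilise the transition state. It reasoned that the ethoxy group on C6 would add some stabilisation of its own. The forecaster expected these groups to bring the barrier beneath that of a bare sulfolene. For the overall energy, the forecaster argued that breaking two carbon-sulfur bonds against one new carbon-carbon pi bond would leave the step uphill. It expected conjugation with the phenyl ring and the ethoxy group to pull that climb back.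

Barriers are counted from the reactant at its lowest located minimum; unless something else is named they are given in electronic energy, in the gas phase, at ωB97M-V/def2-TZVP//B3LYP-D3(BJ)/def2-SVP. The calculation gives a 34.9 kcal/mol barrier in electronic energy above the reactant at its lowest located minimum at ωB97M-V/def2-TZVP//B3LYP-D3(BJ)/def2-SVP in the gas phase. The blind forecast of 30.0 kcal/mol for the barrier in electronic energy above the reactant at its lowest located minimum at ωB97M-V/def2-TZVP//B3LYP-D3(BJ)/def2-SVP in the gas phase came out 4.9 kcal/mol too low.

Zero-point energy enters next, with a 33.4 kcal/mol barrier in electronic energy with zero-point energy above the reactant at its lowest located minimum at ωB97M-V/def2-TZVP//B3LYP-D3(BJ)/def2-SVP in the gas phase. Enthalpy shows a 33.3 kcal/mol barrier in enthalpy above the reactant at its lowest located minimum at ωB97M-V/def2-TZVP//B3LYP-D3(BJ)/def2-SVP in the gas phase. The free energy of activation is the difference in free energy between the saddle point and the reactant, the quantity that enters the rate of the step. The harmonic treatment yields a 33.9 kcal/mol barrier in free energy (harmonic, 1 atm) above the reactant at its lowest located minimum at ωB97M-V/def2-TZVP//B3LYP-D3(BJ)/def2-SVP in the gas phase. Moving the standard state brings a 33.9 kcal/mol barrier in free energy (harmonic, 1 M) above the reactant at its lowest located minimum at ωB97M-V/def2-TZVP//B3LYP-D3(BJ)/def2-SVP in the gas phase. With the low modes handled after Grimme, the step has a 33.6 kcal/mol barrier in free energy (low modes after Grimme, 1 atm) above the reactant at its lowest located minimum at ωB97M-V/def2-TZVP//B3LYP-D3(BJ)/def2-SVP in the gas phase. That treatment at the molar standard state leaves a 33.6 kcal/mol barrier in free energy (low modes after Grimme, 1 M) above the reactant at its lowest located minimum at ωB97M-V/def2-TZVP//B3LYP-D3(BJ)/def2-SVP in the gas phase.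

The count can also start from a second point, the minimum that lies at the near end of the path itself. Counted from there, the saddle point carries a 30.6 kcal/mol barrier in electronic energy above the minimum at the reactant end of the path at ωB97M-V/def2-TZVP//B3LYP-D3(BJ)/def2-SVP in the gas phase.

Now to where the step leads. The path shows a -0.7 kcal/mol reaction energy in electronic energy between the minima at the two ends of the path at B3LYP-D3(BJ)/def2-SVP in the gas phase. It also shows an 11.9 kcal/mol reaction energy in electronic energy between the minima at the two ends of the path at ωB97M-V/def2-TZVP//B3LYP-D3(BJ)/def2-SVP in the gas phase. The products stand at a 19.0 kcal/mol reaction energy in electronic energy between the separate, relaxed molecules of the two sides at ωB97M-V/def2-TZVP//B3LYP-D3(BJ)/def2-SVP in the gas phase. The blind forecast of 9.0 kcal/mol for the reaction energy in electronic energy between the separate, relaxed molecules of the two sides at ωB97M-V/def2-TZVP//B3LYP-D3(BJ)/def2-SVP in the gas phase came out 10.0 kcal/mol too low.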